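`O=[C:11]1[O:8][C@@H:1]2[CH:5]=[CH:7][C@@:10]1(Cl)[CH:4]=[C:3]2c1ncco1>>O=[C:11]=[O:8].Cl[c:10]1[cH:7][cH:5][cH:1][c:3](-c2ncco2)[cH:4]1`

`CC(C)(C)[C:3]1=[CH:4][C@:10]2(Cl)[C:11](=O)[O:8][C@H:1]1[CH:5]=[CH:7]2>>O=[C:11]=[O:8].CC(C)(C)[c:3]1[cH:1][cH:5][cH:7][c:10](Cl)[cH:4]1`

The two reactions drawn here belong to one class: read from left to right, each is a retro-Diels-Alder loss of carbon dioxide from the bicyclic adduct of a 2-pyrone and an alkyne.

Both the oxazol-2-yl member and the tert-butyl member start from the same cage. It is a six-membered carbon ring, running C1, C3, C4, C10, C7, C5, with a lactone bridge of C11 and O8 spanning the opposite corners C1 and C10. One ring double bond joins C3 and C4, and the other joins C5 and C7. C10 carries a chlorine, C1 carries a hydrogen, and C11 is the carbonyl carbon of the lactone. As drawn, two bonds break, C10-C11 and C1-O8, and none forms between atoms that were apart. O8-C11 rises to a double bond, and the bridge leaves as carbon dioxide. The six ring carbons stay joined and end up as a benzene ring. The one group that is changed stands on C3. In the oxazol-2-yl member it is a five-membered ring of three carbons, one oxygen and one nitrogen, attached through the carbon between oxygen and nitrogen. In the tert-butyl member it is a carbon bearing three methyl groups. C3 has neither of the breaking bonds, but it stands right next to C1, which holds one of them. Besides carbon dioxide, each member gives a chlorobenzene, with the chlorine on C10, the changed group on C3 and C4 between them.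

At 1.0 kcal/mol or less a gap counts as too close to call; either member's barrier starts from the reactant at its lowest located minimum; one set of geometries, from the gas phase, serves both media; every barrier below is an electronic energy at B3LYP-D3(BJ)/def2-SVP.

The oxazol-2-yl member's barrier stands at 15.6 kcal/mol and the tert-butyl member's at 14.6 kcal/mol in the gas phase: the two lie 1.0 kcal/mol apart, too close to call.

In a conductor-like polarizable continuum model of toluene the calculation gives 15.4 kcal/mol for the oxazol-2-yl member and 14.3 kcal/mol for the tert-butyl member: the tert-butyl member has the lower barrier, by 1.1 kcal/mol.

With the change of medium the oxazol-2-yl member's barrier moves by -0.2 kcal/mol and the tert-butyl member's by -0.3 kcal/mol; the tert-butyl member's barrier less the oxazol-2-yl member's makes a gap of -1.0 kcal/mol before the change and of -1.1 kcal/mol after, a move of 0.1 kcal/mol.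

Among 329 counted pairs that 247 reactions of the class form, the same change of medium moves a barrier by 0.5 kcal/mol in the median and a pair's gap by 0.2 kcal/mol, sizes without sign; eight of ten gaps move by 0.4 kcal/mol or less; of the 129 pairs with a called gap in the gas phase the order is the same in the conductor-like model of toluene for 115, the other way round for none and too close to call for 14; the class's count takes in this pair too.

For a further pair of this class, the gap in the conductor-like model of toluene is estimated as the gap in the gas phase, plus or minus 0.4 kcal/mol in eight cases of ten; against a gap's 0.2 kcal/mol, a barrier's own median move is 0.5 kcal/mol: twice as much or more; these numbers are on the change of medium alone, not on how true the continuum model is.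

For this pair the gap's move is 0.1 kcal/mol: within the 0.4 kcal/mol that covers eight cases of ten; too close to call in the gas phase, the pair's order is called in the conductor-like model of toluene: the tert-butyl member has the lower barrier.

How often such an estimate holds was counted on some computed cases of the class; for further cases it may hold less often.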